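The forecaster pictured the step `c1c2CCCc2cc(c1)Nc1n[c:7](N)[cH:8][c:3]([O:6][C:5]([CH:1]=[CH2:10])(C)C)n1>>C[C:5](=[CH:1][CH2:10][C@@H:8]1[C:3](=[O:6])N=C(N=[C:7]1N)Nc1cc2CCCc2cc1)C` as an allyl unit shifting in one move from O6 to the neighbouring ring carbon C8. This is the Claisen rearrangement of an allyl aryl ether.

A chemist can read the essentials off the drawing. In the reactant, O6 joins ring carbon C3 to C5, and C5 carries two methyl groups. C1 links C5 to the terminal carbon C10. In the ring, C8 bears a hydrogen and lies between C3 and C7, and C7 bears an amino group. The ring carbon between the two ring nitrogens bears a secondary amine, which leads to a benzene ring fused to a five-membered ring. As drawn, C10-C8 forms and C5-O6 breaks. In the product, C8 carries C10 and a hydrogen, O6-C3 is a carbonyl group, C10-C1 has dropped to a single bond, and the double bond of the side chain sits at C1-C5.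

The forecaster judged that three features should lower the barrier here. The forecaster argued that the two methyl groups on C5 should stabilize the partial positive charge on the allyl fragment. The electron-poor ring was thought to make O6 a good leaving partner. The forecaster reasoned that C8 should be a strongly nucleophilic carbon, and that the amino groups should push electron density to it. The forecaster thought that disrupting this ring should cost less than disrupting a benzene ring.

For the saddle point, the forecaster expected bond breaking to run ahead of bond making. The forecaster reasoned that the tertiary centre should let go readily, so C5-O6 should be stretched well beyond its normal length. The forecaster thought that C10-C8 should remain long, since little bonding should be needed until O6 had largely departed.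

Now the calculation. The origin of both energies and geometries is OrbMol v2 (a neural network potential). Counting starts at the minimum at the start of the path, in gas-phase electronic energy, where nothing else is named.

How high is the climb? It comes out as a barrier of 33.4 kcal/mol. The blind guess of 29.0 kcal/mol for the barrier lies 4.4 kcal/mol under the calculated value. The balance of the whole step is a -0.3 kcal/mol reaction energy between the minima at either end. The barrier belongs to a single initial conformer.

Next, the bonds around the reacting atoms. Wiberg bond orders were computed with GFN2-xTB. The two bonds that are drawn double in the product, at oxygen and in the side chain, have a bond order of 1.41 for O6-C3 at the saddle and a bond order of 1.35 for C1-C5. The two ring bonds at C8 carry a bond order of 1.19 for C3-C8 and a bond order of 1.22 for C8-C7. The allyl unit adds a bond order of 1.54 for C10-C1. The bonds that form and break have a bond order of 0.30 for C10-C8 and a bond order of 0.30 for C5-O6.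

What about the distances? Take the breaking bond: the optimised reactant has C5-O6 at 1.46 Å at the reactant end. Next comes a C5-O6 distance of 2.07 Å at the saddle point. The forecast of 2.25 Å for C5-O6 is 0.18 Å longer than the calculated value.

The new bond remains. The product has a C10-C8 separation of 1.56 Å in the path's last minimum. The saddle point has C10-C8 of length 2.24 Å in the transition state. The guess of 2.50 Å for C10-C8 is 0.26 Å longer than the calculated value. The potential was fitted to ωB97M-V/def2-TZVPD. The energy of the saddle point was lowered by three tenths of a kcal/mol, to agree with DFT on like steps.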